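Notes to self, for later. In `CO[C:9]([CH:3]=[CH2:8])=[CH2:4]` the methoxy group sits on C9, an inner carbon of the diene chain C4, C9, C3, C8, and C4 and C8 are its two methylene ends. In `O=C[C:5](F)=[CH2:1]` C5 carries both the fluorine and the formyl group, while C1 is a bare methylene end.

The whole step as drawn: `CO[C:9]([CH:3]=[CH2:8])=[CH2:4].O=C[C:5](F)=[CH2:1]>>CO[C:9]1=[CH:3][CH2:8][C@@:5](F)(C=O)[CH2:1][CH2:4]1`. As drawn, from left to right, this step is a Diels-Alder reaction. Reading the drawing, C8-C5 and C4-C1 are the two new bonds, and they close a ring of six atoms. C3-C9 rises to a double bond. C8-C3, C9-C4 and C5-C1 each drop to a single bond. The transition state on this path is exo, with the formyl group s-cis to the C5-C1 double bond.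

What could be foreseen from the structures alone? The forecaster reasoned that the methoxy oxygen would push density into the diene and that the formyl group would pull density out of the dienophile. It judged that pairing C4 with C1 and C8 with C5 would suit that polarity, so the barrier should sit below that of an unactivated case. The forecaster expected the fluorine on C5 to give the barrier no help. For the far end of the path, the forecaster reasoned that the step would turn two pi bonds into two new single bonds and a ring. It expected the enol ether conjugation to survive in the product and the fluorine to be happier on a saturated carbon. The quaternary centre should give some of that back.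

So, how high? Unless something else is named, an energy here is an electronic energy at ωB97M-V/def2-TZVP on geometries from B3LYP-D3(BJ)/def2-SVP in the gas phase and a barrier is counted from the separated molecules. The calculation gives a barrier that comes to 18.8 kcal/mol above the separated molecules, in electronic energy at ωB97M-V/def2-TZVP//B3LYP-D3(BJ)/def2-SVP in the gas phase. The blind forecast of 17.0 kcal/mol for the barrier in electronic energy above the separated molecules at ωB97M-V/def2-TZVP//B3LYP-D3(BJ)/def2-SVP in the gas phase came out 1.8 kcal/mol too low, which counts as a hit.

Now the same saddle point in other kinds of energy. Zero-point energy is the vibrational energy that a molecule keeps even at absolute zero. With that term in, the climb is a barrier that comes to 20.3 kcal/mol above the separated molecules, in electronic energy with zero-point energy at ωB97M-V/def2-TZVP//B3LYP-D3(BJ)/def2-SVP in the gas phase. Next on the ladder stands a barrier that comes to 19.7 kcal/mol above the separated molecules, in enthalpy at ωB97M-V/def2-TZVP//B3LYP-D3(BJ)/def2-SVP in the gas phase. Then comes a barrier that comes to 33.1 kcal/mol above the separated molecules, in free energy (harmonic, 1 atm) at ωB97M-V/def2-TZVP//B3LYP-D3(BJ)/def2-SVP in the gas phase. Treating the low modes differently gives a barrier that comes to 33.8 kcal/mol above the separated molecules, in free energy (low modes after Grimme, 1 atm) at ωB97M-V/def2-TZVP//B3LYP-D3(BJ)/def2-SVP in the gas phase. The other standard state brings a barrier that comes to 31.2 kcal/mol above the separated molecules, in free energy (harmonic, 1 M) at ωB97M-V/def2-TZVP//B3LYP-D3(BJ)/def2-SVP in the gas phase. With both changes in place there is a barrier that comes to 31.9 kcal/mol above the separated molecules, in free energy (low modes after Grimme, 1 M) at ωB97M-V/def2-TZVP//B3LYP-D3(BJ)/def2-SVP in the gas phase.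

Back to electronic energy, and on to the method. With the saddle point and the minima on both sides kept as optimised at B3LYP-D3(BJ)/def2-SVP, the barrier in electronic energy above the separated molecules in the gas phase comes to 10.0 kcal/mol at B3LYP-D3(BJ)/def2-SVP, 13.3 kcal/mol at B3LYP-D3(BJ)/def2-TZVP, 15.9 kcal/mol at M06-2X/6-311+G(d,p), 14.5 kcal/mol at M06-2X/6-31G(d) and 18.8 kcal/mol at ωB97M-V/def2-TZVP. One at a time, going from B3LYP-D3(BJ)/def2-SVP to B3LYP-D3(BJ)/def2-TZVP//B3LYP-D3(BJ)/def2-SVP, in electronic energy in the gas phase, raises the barrier, counted from the separated molecules, by 3.3 kcal/mol. Likewise, going from B3LYP-D3(BJ)/def2-SVP to M06-2X/6-31G(d)//B3LYP-D3(BJ)/def2-SVP, in electronic energy in the gas phase, raises the barrier, counted from the separated molecules, by 4.5 kcal/mol. And going from B3LYP-D3(BJ)/def2-SVP to M06-2X/6-311+G(d,p)//B3LYP-D3(BJ)/def2-SVP, in electronic energy in the gas phase, raises the barrier, counted from the separated molecules, by 5.9 kcal/mol.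

The ring ends up in `COC1=CC[C@@](F)(C=O)CC1`. The path closes with a -47.7 kcal/mol reaction energy between the minima at the two ends of the path, in electronic energy at ωB97M-V/def2-TZVP//B3LYP-D3(BJ)/def2-SVP in the gas phase. The geometry's own level gives a -43.3 kcal/mol reaction energy between the minima at the two ends of the path, in electronic energy at B3LYP-D3(BJ)/def2-SVP in the gas phase. The separated sides show a -49.9 kcal/mol reaction energy between the separate, relaxed molecules of the two sides, in electronic energy at ωB97M-V/def2-TZVP//B3LYP-D3(BJ)/def2-SVP in the gas phase. The blind forecast of -40.0 kcal/mol for the reaction energy in electronic energy between the separate, relaxed molecules of the two sides at ωB97M-V/def2-TZVP//B3LYP-D3(BJ)/def2-SVP in the gas phase came out 9.9 kcal/mol too high.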